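The forecaster could see the drawn structures, the bonds that change, the level, the medium and what was asked. It could see no number of the calculation.

The step as drawn is `c1(Cl)ncc(cc1)Oc1[c:9](ncc(c1)OC[C@H]1NCCC1)[Cl:8].n1ccc[n-:7]1>>c1(Cl)ccc(cn1)Oc1cc(OC[C@H]2NCCC2)cn[c:9]1-[n:7]1cccn1.[Cl-:8]`. On the left stands the substrate, whose C9 bears Cl8 and sits next to the nitrogen of a pyridine ring. Beside it stands the pyrazolide, with its negative charge drawn on N7. On the right, C9 is bonded to N7 and Cl8 has become chloride. Two bonds change: C9-N7 forms and C9-Cl8 breaks. The change drawn is an attack by an anionic nucleophile at a halogen-bearing aromatic carbon.

How high should the barrier be? The forecaster reasoned that the ring nitrogen would activate C9, but that the ring as a whole would be only moderately electron-poor. It reasoned that the alkoxy group para to C9 would work against a build-up of charge on the ring. The forecaster judged the pyrazolide to be a moderate nucleophile because its charge would be delocalised. The forecaster expected the two partners to bind each other strongly, and it reasoned that part of this binding would be lost at the reacting carbon. It expected the charge to spread into the two aromatic systems in the gas phase, and that this would lower the barrier. With these points weighed, the forecaster guessed a number for the barrier.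

What should the transition state look like? The forecaster expected one concerted step with no stable intermediate. It expected the new bond to be substantially formed at the saddle point, though longer than in the product. It expected C9-Cl8 to be stretched as well, since the ring carbon would have pyramidalised and chloride would have begun to depart. It guessed a length for each of the two bonds.

How high is the barrier in the calculation? Barriers start from the partners' complex, as gas-phase electronic energy. The source of both geometries and energies is OrbMol v2 (a neural network potential). For this step the calculation arrives at a barrier of 23.2 kcal/mol. The blind forecast of 19.0 kcal/mol for the barrier came out 4.2 kcal/mol too low. The step as a whole carries a reaction energy that comes to -21.1 kcal/mol from one end of the path to the other, with the products together as one complex. The barrier counts from a single conformer and arrangement of the partners, and a lower one may exist.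

What does the new bond look like? Bond orders (Wiberg) and charges were computed with GFN2-xTB. The computed saddle point shows C9-N7 at 1.86 Å at the saddle point. The guess of 1.85 Å for C9-N7 lay 0.01 Å too short. The same structure shows C9-N7 with a bond order of 0.50. The product has C9-N7 at 1.42 Å at the end of the path.

What remains is the bond to chlorine. The saddle point shows C9-Cl8 with a bond order of 0.86 at the transition state. The reactant has a C9-Cl8 length of 1.75 Å at the path's start. The saddle point has C9-Cl8 at 1.82 Å at the saddle point. The guess of 2.10 Å for C9-Cl8 came out 0.28 Å too long. The potential imitates ωB97M-V/def2-TZVPD. One shift fitted to DFT on similar steps lowered the energy of the saddle point by three tenths of a kcal/mol.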